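Read the drawing first, for the groups on the reacting atoms: `CC(=O)[CH:6]=[N+:8]=[N-:2].CN(C)C(=O)[C:4]#[CH:1]>>CC(=O)[C@H:6]1[N:8]=[N:2][CH:1]=[C:4]1C(=O)N(C)C`. An acetyl group and one hydrogen sit on C6, a dimethylamide group sits on C4, and C1 carries one hydrogen. The step drawn here, read from left to right, is a 1,3-dipolar cycloaddition of a diazo compound to an alkyne. Two bonds form, C6-C4 and N2-C1, while C6-N8 drops to a single bond and C1-C4 drops to a double bond. The ring of the product holds five atoms.

What can the structures alone promise? The forecaster reasoned that the dimethylamide group would activate the triple bond moderately. It thought that the acetyl group would make the diazo unit less reactive. The forecaster concluded that this moderate reactivity on both sides should fix the height of the barrier. For the energy of the whole step, the forecaster reasoned that the diazo unit was high in energy and that its conversion should release much of it. It also thought that lost conjugation at the acetyl group should take some of that energy back.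

Before any height can mean anything, the convention has to be known. Unless something else is named, barriers are counted from the separated molecules and given in electronic energy, in the gas phase, at ωB97M-V/def2-TZVP//B3LYP-D3(BJ)/def2-SVP. How high is the saddle point on that count? The calculation places it at a 15.3 kcal/mol barrier at ωB97M-V/def2-TZVP//B3LYP-D3(BJ)/def2-SVP in the gas phase, in electronic energy, above the separated molecules. For the height of this saddle point, the blind forecast of 15.0 kcal/mol for the barrier in electronic energy above the separated molecules at ωB97M-V/def2-TZVP//B3LYP-D3(BJ)/def2-SVP in the gas phase was 0.3 kcal/mol too low, which counts as a hit.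

Is that the whole answer? Zero-point energy brings a 16.3 kcal/mol barrier at ωB97M-V/def2-TZVP//B3LYP-D3(BJ)/def2-SVP in the gas phase, in electronic energy with zero-point energy, above the separated molecules. Enthalpy brings a 15.8 kcal/mol barrier at ωB97M-V/def2-TZVP//B3LYP-D3(BJ)/def2-SVP in the gas phase, in enthalpy, above the separated molecules. The free energy of activation is the free energy of the saddle point minus that of the starting molecules. The harmonic treatment yields a 29.4 kcal/mol barrier at ωB97M-V/def2-TZVP//B3LYP-D3(BJ)/def2-SVP in the gas phase, in free energy (harmonic, 1 atm), above the separated molecules. What do the low modes do? Their treatment after Grimme yields a 30.2 kcal/mol barrier at ωB97M-V/def2-TZVP//B3LYP-D3(BJ)/def2-SVP in the gas phase, in free energy (low modes after Grimme, 1 atm), above the separated molecules. And the standard state? The harmonic treatment now yields a 27.5 kcal/mol barrier at ωB97M-V/def2-TZVP//B3LYP-D3(BJ)/def2-SVP in the gas phase, in free energy (harmonic, 1 M), above the separated molecules, and the treatment after Grimme yields a 28.3 kcal/mol barrier at ωB97M-V/def2-TZVP//B3LYP-D3(BJ)/def2-SVP in the gas phase, in free energy (low modes after Grimme, 1 M), above the separated molecules.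

From where is the climb counted? The two partners also form a complex, and the same saddle point stands at a 24.6 kcal/mol barrier at ωB97M-V/def2-TZVP//B3LYP-D3(BJ)/def2-SVP in the gas phase, in electronic energy, above the complex of the two partners.

Where does the step lead? The step has a reaction energy of -40.2 kcal/mol at ωB97M-V/def2-TZVP//B3LYP-D3(BJ)/def2-SVP in the gas phase, in electronic energy, between the minima at the two ends of the path. The geometry level has a reaction energy of -36.1 kcal/mol at B3LYP-D3(BJ)/def2-SVP in the gas phase, in electronic energy, between the minima at the two ends of the path. The two sides show a reaction energy of -51.3 kcal/mol at ωB97M-V/def2-TZVP//B3LYP-D3(BJ)/def2-SVP in the gas phase, in electronic energy, between the separate, relaxed molecules of the two sides. The blind forecast of -40.0 kcal/mol for the reaction energy in electronic energy between the separate, relaxed molecules of the two sides at ωB97M-V/def2-TZVP//B3LYP-D3(BJ)/def2-SVP in the gas phase was 11.3 kcal/mol too high.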